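I read the drawing: `Br[C:9]([CH:1]=[CH2:5])=[CH2:3].FC(F)(F)c1ccc(C[CH:4]=[O:2])cc1>>FC(F)(F)c1ccc(C[C@@H:4]2[CH2:5][CH:1]=[C:9](Br)[CH2:3][O:2]2)cc1`. Bromine sits on C9, an inner carbon of the diene. C1, next to it, carries one hydrogen. C3 and C5 are the two methylene ends, and those are the carbons that must react. In the aldehyde, C4 bears a hydrogen and a benzylic methylene group. That methylene group leads to a benzene ring with a trifluoromethyl group in the para position. O2 is the carbonyl oxygen.

As drawn, from left to right, this step is a hetero-Diels-Alder reaction of a diene with a heterodienophile.

I commit to the bookkeeping. Two bonds form: C5-C4 and C3-O2. C4-O2 drops to a single bond. C5-C1 and C9-C3 each drop to a single bond. C1-C9 rises to a double bond. The bromine stays on C9. The reacting atoms form a ring of six atoms at the transition state, and the shape is exo.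

How high is the climb, then? The forecaster reasoned that the carbonyl group was a weak partner for a diene. It reasoned that no acid was present to polarize it. The forecaster expected the bromine on C9 to slow the step. The forecaster thought the trifluoromethyl group would help slightly, though its effect should fade through the saturated benzylic carbon. The forecaster concluded that the barrier would stand well above that of an activated all-carbon case. For the whole step, the forecaster reasoned that trading a carbonyl pi bond would pay less than trading an alkene pi bond. It expected a clearly downhill step that would release less than an all-carbon case.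

Now I need energies. Here the level is ωB97M-V/def2-TZVP//B3LYP-D3(BJ)/def2-SVP in the gas phase, energies are told in electronic energy and a barrier is measured from the separated molecules, save where something else is named. For the saddle point, the calculation arrives at a barrier of 25.4 kcal/mol in electronic energy above the separated molecules at ωB97M-V/def2-TZVP//B3LYP-D3(BJ)/def2-SVP in the gas phase. The blind forecast of 29.0 kcal/mol for the barrier in electronic energy above the separated molecules at ωB97M-V/def2-TZVP//B3LYP-D3(BJ)/def2-SVP in the gas phase lies 3.6 kcal/mol over the calculated value.

I keep the same geometries and swap the method. With the saddle point and the minima on both sides kept as optimised at B3LYP-D3(BJ)/def2-SVP, the barrier in electronic energy above the separated molecules in the gas phase comes to 19.4 kcal/mol at B3LYP-D3(BJ)/def2-SVP, 26.9 kcal/mol at B3LYP/6-31G(d), 17.7 kcal/mol at B3LYP-D3(BJ)/6-31G(d), 25.6 kcal/mol at M06-2X/def2-TZVP and 25.4 kcal/mol at ωB97M-V/def2-TZVP. I take the shifts one at a time, each against the geometry's own method. In electronic energy in the gas phase, the change from B3LYP-D3(BJ)/def2-SVP to B3LYP/6-31G(d)//B3LYP-D3(BJ)/def2-SVP raises the barrier, counted from the separated molecules, by 7.5 kcal/mol. Next, in electronic energy in the gas phase, the change from B3LYP-D3(BJ)/def2-SVP to B3LYP-D3(BJ)/6-31G(d)//B3LYP-D3(BJ)/def2-SVP lowers the barrier, counted from the separated molecules, by 1.7 kcal/mol. Then, in electronic energy in the gas phase, the change from B3LYP-D3(BJ)/def2-SVP to M06-2X/def2-TZVP//B3LYP-D3(BJ)/def2-SVP raises the barrier, counted from the separated molecules, by 6.2 kcal/mol.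

I stop there on methods and go to the end of the step. The path shows a -27.6 kcal/mol reaction energy in electronic energy between the minima at the two ends of the path at ωB97M-V/def2-TZVP//B3LYP-D3(BJ)/def2-SVP in the gas phase. The same path shows a -26.0 kcal/mol reaction energy in electronic energy between the minima at the two ends of the path at B3LYP-D3(BJ)/def2-SVP in the gas phase. The two sides show a -30.0 kcal/mol reaction energy in electronic energy between the separate, relaxed molecules of the two sides at ωB97M-V/def2-TZVP//B3LYP-D3(BJ)/def2-SVP in the gas phase. The blind forecast of -17.0 kcal/mol for the reaction energy in electronic energy between the separate, relaxed molecules of the two sides at ωB97M-V/def2-TZVP//B3LYP-D3(BJ)/def2-SVP in the gas phase lies 13.0 kcal/mol over the calculated value.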